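At the reactant end of the path, before any bond has started to change, the step can be read from its labelled structures: `CO[C:3]1=[N:7][C@H:9](c2ccc(F)cc2)[CH2:6]1>>CO[C:3](/[N:7]=[CH:9]/c1ccc(F)cc1)=[CH2:6]`. As drawn, from left to right, this step is a four-electron ring opening of a 1-azetine.

What is the starting molecule? It is a ring of four atoms, three carbons and one nitrogen, and it carries a methoxy group and a fluorophenyl group. Going round it by label, C3 is double-bonded to N7, N7 is singly bonded to C9, C9 is singly bonded to C6, and C6 is singly bonded back to C3. The drawn ring holds one double bond, and that bond is C3-N7.

What stands on the reacting atoms? C3 bears the methoxy group, joined through its oxygen. N7 bears nothing beyond its two ring neighbours. C9 bears one hydrogen and the fluorophenyl group, whose fluorine stands para to the carbon joined to C9, and C9 is the one stereocentre of the reactant. C6 is a methylene group with its two hydrogens.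

What is the product? It is `[CH2:6]=[C:3](/[N:7]=[CH:9]/c1ccc(F)cc1)OC`, an open chain in which the benzene ring of the fluorophenyl group is the only ring left. The chain runs C6, C3, N7, C9. C6 is now a terminal methylene group, double-bonded to C3, and C3 still bears the methoxy group. N7 links C3 to C9, and C9 still bears its hydrogen and the fluorophenyl group. C9 is a stereocentre in the reactant and none in the product.

Which bonds change? One bond breaks: C6-C9, and with it the ring opens. C6-C3 rises to a double bond. N7-C9 rises to a double bond. C3-N7 drops to a single bond, and it stands between those two double bonds in the chain. No bond forms between atoms that began apart.

Does anything else move? No hydrogen shifts: C6 has two at both ends of the step and C9 has one at both ends. The methoxy and fluorophenyl groups stay on the atoms that carried them, and neither structure has a formal charge.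

Energies are electronic, at B3LYP-D3(BJ)/def2-SVP in the gas phase, counted from the minimum at the reactant end of the path; how far a bond has come means the share made of its change in Wiberg bond order between the path's two ends. 28.2 kcal/mol up to the saddle point, -2.2 kcal/mol from end to end of the path. The saddle point has C6-C9 at 2.16 Å (bond order 0.53). The 284 steps of its class, computed alike, have a median of 46% for how far the breaking bond has come at the saddle point, and eight of ten lie between 44% and 50%; here it is 48%: this step lies inside that span. These steps split at their median reaction energy, -6.2 kcal/mol: the more downhill half has its saddle points at a median of 45%, the other half at 47%: in this class the bonds have come less far at the saddle points of the more downhill steps; this step is of the less downhill half. Three classes, computed alike and ordered by their median reaction energies, each with that median and, behind it, the median of how far the bonds have come at its saddle points: 65 steps of the kind a loss of carbon dioxide from a dioxazolone to an isocyanate (the Lossen type): -46.0 kcal/mol, 45%; 162 steps of the kind a [3,3]-sigmatropic rearrangement of an allylic cyanate or thiocyanate to an isocyanate or isothiocyanate: -29.8 kcal/mol, 38%; this step's own class, 284 steps: -6.2 kcal/mol, 46%. Within 4 points of the median of this step's class: there lie eight of ten or more of its steps, and so much a next step of the class has to allow for; less far the more downhill that next step is. On the same geometries the more reliable ωB97M-V/def2-TZVP gives this step a barrier of 33.3 kcal/mol and a reaction energy of +4.3 kcal/mol. In electronic energy the path therefore ends above its start, not below. A path's ends need not be the lowest conformers: between the lowest located minima of the two sides, ωB97M-V/def2-TZVP gives an electronic reaction energy of +0.7 kcal/mol. At ωB97M-V/def2-TZVP the median reaction energy for this step's class would be about -1 kcal/mol in place of -6.2 kcal/mol.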